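What could the forecaster see, and what could it not? It saw the structures, the bonds that change, the level, the medium and what was asked. It saw no number of the calculation. You get the same view: `CC(C#C/C=C/C[N:3](C)Cc1sc2c(cccc2)c1)(C)C.[CH3:7][Cl:8]>>c1cc2cc(C[N+:3](C/C=C/C#CC(C)(C)C)(C)[CH3:7])sc2cc1.[Cl-:8]`. Read the drawing with me. On the left, N3 is neutral and carries three carbon groups, and C7 is bonded to Cl8. On the right, N3 bears a positive charge and a fourth carbon, C7, and chloride stands alone. Two bonds change: N3-C7 forms and C7-Cl8 breaks. What happens here is a halide displacement at carbon by a tertiary amine.

What would you reason from the drawing alone? The forecaster reasoned that the lone pair of N3 would attack C7 from the back and would expel chloride. The forecaster thought the charge separation would be costly with nothing present to stabilise it. It reasoned that the alkyl-like groups on N3 should make it a fairly good donor. The forecaster judged that the unsaturated groups would take back part of that gain through slight withdrawal. It argued that the benzothiophene and the enyne should help stabilise the growing charges. It assumed that a methyl electrophile would keep the penalty of the tertiary centre small. The forecaster inferred a figure for the barrier from these competing effects. The forecaster pictured a late transition state, and it expected the C7-Cl8 bond to be strongly stretched and the N3-C7 bond to be fairly short.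

Now, what does the calculation give? OrbMol v2 (a neural network potential) supplied both geometries and energies. Barriers start from the partners' complex, as gas-phase electronic energy, unless noted.

How high is the step? The computation yields a barrier that comes to 29.1 kcal/mol. The blind guess of 24.0 kcal/mol for the barrier lies 5.1 kcal/mol under the calculated value. The barrier comes from one initial conformer.

Now look at the transition state itself. GFN2-xTB gave both the charges and the Wiberg bond orders. The three reacting atoms show an angle N3-C7-Cl8 of 178° in the transition structure. The two changing bonds show a bond order of 0.43 for N3-C7 at the saddle point and a bond order of 0.49 for C7-Cl8. And the charge? The substrate has given up charge at the saddle point, and the chloromethane has taken up charge at the saddle point.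

Where do the lengths stand? Take the forming bond. In the calculated structures you find N3-C7 measuring 1.50 Å at the path's end and N3-C7 measuring 1.92 Å at the transition state. The guess of 1.95 Å for N3-C7 is 0.03 Å longer than the calculated value.

The other bond comes next. Here the structures give C7-Cl8 at 1.79 Å at the path's reactant end and C7-Cl8 measuring 2.34 Å at the saddle. The guess of 2.42 Å for C7-Cl8 is 0.08 Å longer than the calculated value. The potential was trained to match ωB97M-V/def2-TZVPD.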